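`O=[C:6]=[C:3](Cl)Cl.CC(C)([Si](C)(C)C)[C:8]#[CH:7]`

What is "the barrier" of this step, and how can one saddle point carry several numbers?

Let us start with the atoms as drawn. C3 carries two chlorine atoms and is double-bonded to C6, and C6 is double-bonded to oxygen. In the alkyne, C7 bears a hydrogen, and C8 bears a carbon with two methyl groups and a trimethylsilyl group on it. The reaction as drawn is `O=[C:6]=[C:3](Cl)Cl.CC(C)([Si](C)(C)C)[C:8]#[CH:7]>>CC(C)([Si](C)(C)C)[C:8]1=[CH:7][C:6](=O)[C:3]1(Cl)Cl`. As drawn, from left to right, this step is a [2+2] cycloaddition of a ketene with an alkyne to a cyclobutenone. Two bonds form, C3-C8 and C6-C7. C3-C6 drops to a single bond, and C7-C8 is drawn triple on the left and double on the right. The product holds a four-membered ring.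

Now the open questions. How high is the saddle point above the two separated molecules? How far does that number move with the kind of energy, and how far with the method? Where does the step end up?

Every number for the climb belongs to the same saddle point, so we need a convention. Unless something else is named, barriers are counted from the separated molecules and given in electronic energy, in the gas phase, at ωB97M-V/def2-TZVP//B3LYP-D3(BJ)/def2-SVP. On that footing, the step has a barrier that comes to 8.9 kcal/mol above the separated molecules, in electronic energy at ωB97M-V/def2-TZVP//B3LYP-D3(BJ)/def2-SVP in the gas phase.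

Now walk through the kinds of energy. Zero-point energy comes first, with a barrier that comes to 9.2 kcal/mol above the separated molecules, in electronic energy with zero-point energy at ωB97M-V/def2-TZVP//B3LYP-D3(BJ)/def2-SVP in the gas phase. Enthalpy brings a barrier that comes to 9.1 kcal/mol above the separated molecules, in enthalpy at ωB97M-V/def2-TZVP//B3LYP-D3(BJ)/def2-SVP in the gas phase. Free energy is the next stop, with a barrier that comes to 20.4 kcal/mol above the separated molecules, in free energy (harmonic, 1 atm) at ωB97M-V/def2-TZVP//B3LYP-D3(BJ)/def2-SVP in the gas phase. Treating the low modes separately brings a barrier that comes to 22.3 kcal/mol above the separated molecules, in free energy (low modes after Grimme, 1 atm) at ωB97M-V/def2-TZVP//B3LYP-D3(BJ)/def2-SVP in the gas phase.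

One choice remains. The standard state is the agreed pressure or concentration at which each species is taken to be present when its free energy is quoted. For the harmonic treatment, the concentration standard brings a barrier that comes to 18.5 kcal/mol above the separated molecules, in free energy (harmonic, 1 M) at ωB97M-V/def2-TZVP//B3LYP-D3(BJ)/def2-SVP in the gas phase. The low-mode treatment on that same standard brings a barrier that comes to 20.4 kcal/mol above the separated molecules, in free energy (low modes after Grimme, 1 M) at ωB97M-V/def2-TZVP//B3LYP-D3(BJ)/def2-SVP in the gas phase.

Next, keep the geometries and vary the method. One set of structures, the saddle point and the minima on both sides as optimised at B3LYP-D3(BJ)/def2-SVP, gives a barrier in electronic energy above the separated molecules in the gas phase of 3.5 kcal/mol at B3LYP-D3(BJ)/def2-SVP, 5.8 kcal/mol at B3LYP-D3(BJ)/def2-TZVP, 6.9 kcal/mol at M06-2X/6-311+G(d,p), 3.1 kcal/mol at PBE0-D3(BJ)/def2-TZVP and 8.9 kcal/mol at ωB97M-V/def2-TZVP. How does each method stand against the one that made the geometries? First, with B3LYP-D3(BJ)/def2-SVP as the reference, B3LYP-D3(BJ)/def2-TZVP//B3LYP-D3(BJ)/def2-SVP gives a barrier, counted from the separated molecules, that is 2.3 kcal/mol higher, in electronic energy in the gas phase. Second, with B3LYP-D3(BJ)/def2-SVP as the reference, M06-2X/6-311+G(d,p)//B3LYP-D3(BJ)/def2-SVP gives a barrier, counted from the separated molecules, that is 3.4 kcal/mol higher, in electronic energy in the gas phase. Third, with B3LYP-D3(BJ)/def2-SVP as the reference, PBE0-D3(BJ)/def2-TZVP//B3LYP-D3(BJ)/def2-SVP moves the barrier, counted from the separated molecules, by no more than 0.4 kcal/mol, in electronic energy in the gas phase: the two values count as about the same.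

Finally, where does the step lead? The step shows a reaction energy of -55.4 kcal/mol between the minima at the two ends of the path, in electronic energy at B3LYP-D3(BJ)/def2-SVP in the gas phase. It also has a reaction energy of -53.1 kcal/mol between the minima at the two ends of the path, in electronic energy at ωB97M-V/def2-TZVP//B3LYP-D3(BJ)/def2-SVP in the gas phase.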